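The question is how high the barrier of the step `O=[c:5]1[o:1][n:4][c:7](-[c:8]2ccc(Cl)o2)[o:6]1>>O=[C:5]=[O:1].Clc1cc[c:8]([N:4]=[C:7]=[O:6])o1` lies and what its transition state looks like.

The forecaster could see the structures, the bonds that change, the level, the medium and what was asked, and it could see no number of the calculation. The reactant is a five-membered ring of C5, O1, N4, C7 and O6, with a carbonyl oxygen on C5. C7 carries a furan ring through C8, and that furan ring bears a chlorine atom. As drawn, from left to right, this step is a loss of carbon dioxide from a dioxazolone to an isocyanate (the Lossen type). As drawn, C8-C7, N4-O1 and C5-O6 break, and C8-N4 forms. C5 leaves with O1 as carbon dioxide, while N4, C7 and O6 stay on C8 as the isocyanate group. C7-O6 and O1-C5 gain double-bond character.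

The forecaster estimated the barrier from the moderate heating that such rings should need. It judged that the electron-rich furan ring should make the shift of C8 only modestly demanding. It expected an early transition state because the step should run strongly downhill to two stable products, one of them carbon dioxide. The forecaster thought that C5 should be well set up to become carbon dioxide. At that early point C5-O6 should be lengthened but still recognisably bonded, and C8-C7 should only be starting to stretch.

The answer begins with the geometry, and with the bond that ties the furan ring to the old ring. The optimised reactant has C8-C7 at 1.44 Å at the reactant end of the path, and the optimised saddle point has C8-C7 at 1.49 Å at the transition state. The forecast of 1.60 Å for C8-C7 is 0.11 Å longer than the calculated value and counts as a hit. The ring bond from the carbonyl carbon to O6 comes next: the reactant has C5-O6 at 1.39 Å at the reactant end of the path, and the saddle point has C5-O6 at 2.02 Å at the transition state. The forecast of 1.75 Å for C5-O6 is 0.27 Å shorter than the calculated value. The ring's nitrogen-oxygen bond appears in the calculation with N4-O1 at 1.41 Å at the reactant end of the path and N4-O1 at 1.93 Å at the transition state. The new bond from nitrogen to the furan carbon appears with C8-N4 at 2.09 Å and C8-N4 at 1.36 Å at the product end of the path.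

Distances alone leave open how far each bond has come, and bond orders speak to that. Bond orders are Wiberg bond orders in the IAO basis and charges are IAO charges, at B3LYP-D3(BJ)/def2-SVP. The three breaking bonds show C8-C7 with a bond order of 0.90 at the transition state, N4-O1 with a bond order of 0.36 and C5-O6 with a bond order of 0.26. The forming bond shows C8-N4 with a bond order of 0.21. The two bonds on their way to double bonds show C7-O6 with a bond order of 1.46 and O1-C5 with a bond order of 1.63. Set against the two ends of the path, C8-N4 stands at 17% of its change in bond order, and C8-C7 stands at 18% of its change in bond order. In the ring, N4-O1 stands at 64% of its change in bond order, and C5-O6 stands at 73% of its change in bond order. The four forming and breaking bonds have made 43% of their change in bond order on average. The blind forecast that the transition state would be early does not hold: this is a central transition state.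

What motion carries the molecule across the saddle point? The calculation finds a mode with a single imaginary frequency of 447i cm-1. N4-O1 makes up 42% of the stretching of the four forming and breaking bonds in the imaginary mode, and C5-O6 makes up 36% of the stretching of the four forming and breaking bonds in the imaginary mode. C8-N4 makes up 22% of the stretching of the four forming and breaking bonds in the imaginary mode, and C8-C7 makes up 0% of the stretching of the four forming and breaking bonds in the imaginary mode. The path runs in one stage.

That leaves the energy of the step. Energies are given in electronic energy at ωB97M-V/def2-TZVP//B3LYP-D3(BJ)/def2-SVP in the gas phase, unless something else is named, and a barrier is counted from the reactant at its lowest located minimum. The two sides of the step as drawn are separated by a reaction energy of -40.4 kcal/mol in electronic energy between the separate, relaxed molecules of the two sides at ωB97M-V/def2-TZVP//B3LYP-D3(BJ)/def2-SVP in the gas phase. A continuum around the molecule is the next check on the climb. Going from the gas phase to the SMD (solvation model based on density) continuum model of acetonitrile at B3LYP-D3(BJ)/def2-SVP, in electronic energy, moves the barrier, counted from the reactant at its lowest located minimum, by 0.4 kcal/mol, which counts as about the same. Going from the gas phase to the SMD (solvation model based on density) continuum model of toluene at B3LYP-D3(BJ)/def2-SVP, in electronic energy, moves the barrier, counted from the reactant at its lowest located minimum, by 0.3 kcal/mol, which counts as about the same. The height of the barrier itself is the last question. With the saddle point and the minima on both sides kept as optimised at B3LYP-D3(BJ)/def2-SVP, the barrier in electronic energy above the reactant at its lowest located minimum in the gas phase comes to 39.9 kcal/mol at B3LYP-D3(BJ)/def2-SVP, 46.9 kcal/mol at PBE0-D3(BJ)/def2-SVP, 41.5 kcal/mol at ωB97X-D/6-311+G(d,p), 44.3 kcal/mol at ωB97X-D/def2-TZVP and 43.3 kcal/mol at ωB97M-V/def2-TZVP. The blind forecast of 36.0 kcal/mol for the barrier in electronic energy above the reactant at its lowest located minimum at ωB97M-V/def2-TZVP//B3LYP-D3(BJ)/def2-SVP in the gas phase lies 7.3 kcal/mol under the calculated value.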